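Let us put the step on the board: `C1COC([C:3]#[N+:6][S-:5])O1.FC(F)(F)[C:4]#[CH:8]>>FC(F)(F)[c:4]1[s:5][n:6][c:3](C2OCCO2)[cH:8]1`. The sulfur-bearing molecule has a five-membered ring with two oxygen atoms and three carbon atoms. That ring sits on C3, which is triple-bonded to N6, and N6 in turn bears S5. N6 has the formal positive charge and S5 the formal negative one. In the other molecule, the trifluoromethyl group sits on C4, and C8, at the far end of the triple bond, carries a hydrogen.

Now we read across to the right-hand side. Two new bonds close the ring, C3-C8 and S5-C4. C3-N6 and C8-C4 are triple bonds on the left and ring bonds on the right. The trifluoromethyl group stays on C4, now next to S5, and the oxygen ring stays on C3, next to N6. The step drawn here, read from left to right, is a 1,3-dipolar cycloaddition of a nitrile sulfide to an alkyne.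

The saddle point and the minima on both sides are optimised at B3LYP-D3(BJ)/def2-SVP, and every other level we use here is a single point on those geometries. So we have two questions on the board. How high does this saddle point stand, and how far does that number differ from level to level?

We need a convention for the energies: the level is B3LYP-D3(BJ)/def2-SVP in the gas phase and the energies are given in electronic energy, unless something else is named; a barrier is counted from the separated molecules. The calculation finds a barrier in electronic energy above the separated molecules at B3LYP-D3(BJ)/def2-SVP in the gas phase that comes to 0.6 kcal/mol. For the step as a whole, we write down a reaction energy in electronic energy between the separate, relaxed molecules of the two sides at B3LYP-D3(BJ)/def2-SVP in the gas phase that comes to -89.1 kcal/mol.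

The same saddle point also has a barrier in electronic energy above the complex of the two partners at B3LYP-D3(BJ)/def2-SVP in the gas phase that comes to 8.2 kcal/mol. Counted from the complex of the two partners the barrier in electronic energy at B3LYP-D3(BJ)/def2-SVP in the gas phase is 7.6 kcal/mol higher than counted from the separated molecules. Keep basis-set superposition in mind: with a double-zeta basis, partners that sit close use each other's basis functions, so the complex and the saddle point both come out a few kcal/mol too low relative to the separated molecules.

Now we leave the geometries as they are. What does ωB97X-D/def2-SVP make of this saddle point?

On the same geometries we write down a barrier in electronic energy above the separated molecules at ωB97X-D/def2-SVP//B3LYP-D3(BJ)/def2-SVP in the gas phase that comes to 4.6 kcal/mol. Set against B3LYP-D3(BJ)/def2-SVP, ωB97X-D/def2-SVP//B3LYP-D3(BJ)/def2-SVP raises the barrier, counted from the separated molecules, by 4.0 kcal/mol, both in electronic energy in the gas phase. The step as a whole comes out with a reaction energy in electronic energy between the separate, relaxed molecules of the two sides at ωB97X-D/def2-SVP//B3LYP-D3(BJ)/def2-SVP in the gas phase that comes to -94.8 kcal/mol.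

And with the basis set changed as well, what stands on the board for ωB97X-D/def2-TZVP?

Here the saddle point has a barrier in electronic energy above the separated molecules at ωB97X-D/def2-TZVP//B3LYP-D3(BJ)/def2-SVP in the gas phase that comes to 7.9 kcal/mol. Set against B3LYP-D3(BJ)/def2-SVP, ωB97X-D/def2-TZVP//B3LYP-D3(BJ)/def2-SVP raises the barrier, counted from the separated molecules, by 7.3 kcal/mol, both in electronic energy in the gas phase. For the whole step, the last entry on the board is a reaction energy in electronic energy between the separate, relaxed molecules of the two sides at ωB97X-D/def2-TZVP//B3LYP-D3(BJ)/def2-SVP in the gas phase that comes to -92.7 kcal/mol.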